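`N#Cc1cccc([C@H:8]2[CH:7]=[CH:1][CH2:4][N:9]=[N:2]2)c1`

What does one group on C8 change when a ring gives up nitrogen? The 3-cyanophenyl member runs `N#Cc1cccc([C@H:8]2[CH:7]=[CH:1][CH2:4][N:9]=[N:2]2)c1>>N#Cc1cccc(/[CH:8]=[CH:7]/[CH:1]=[CH2:4])c1.[N:9]#[N:2]`, and the methyl member runs `C[C@H:8]1[CH:7]=[CH:1][CH2:4][N:9]=[N:2]1>>C/[CH:8]=[CH:7]/[CH:1]=[CH2:4].[N:9]#[N:2]`. Each reactant, as drawn, is a six-membered ring with two adjacent nitrogens, and each opens to a diene and a nitrogen molecule. The varied group stands on C8, an atom that loses a bond when C8-N2 breaks. Across the ring, C4-N9 breaks as well, at a methylene carbon that carries only hydrogens. A sceptic wants three things settled, one at a time. Does the barrier change at all? Does the bond at the group respond? Does the change reach the bond across the ring?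

The barrier needs a convention: barriers are counted from the reactant at its lowest located minimum; unless something else is named they are given in electronic energy, in the gas phase, at ωB97M-V/def2-TZVP//B3LYP-D3(BJ)/def2-SVP. In the calculation, going from the methyl member to the 3-cyanophenyl member lowers the barrier in electronic energy above the reactant at its lowest located minimum at ωB97M-V/def2-TZVP//B3LYP-D3(BJ)/def2-SVP in the gas phase by 2.4 kcal/mol, from 11.8 kcal/mol to 9.4 kcal/mol.

What has to be known next is the state of each bond at the transition state, and that needs a measure of bonding: the bond orders are of Wiberg's kind, in the IAO basis, at B3LYP-D3(BJ)/def2-SVP. The bond at the group comes up for inspection. How long is C8-N2 in the optimised structures? C8-N2 at the transition state of the 3-cyanophenyl member, 1.92 Å, is longer than that bond at the transition state of the methyl member, 1.85 Å. Length is one measure and bond order another, and both have to be checked. How far has this bond come by the second measure? The share of its change in bond order that C8-N2 has made at the transition state of the methyl member, 39%, and that at the transition state of the 3-cyanophenyl member, 43%, are about the same.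

Now the bond across the ring. What is the length of C4-N9? C4-N9 at the transition state of the 3-cyanophenyl member, 1.68 Å, is shorter than that bond at the transition state of the methyl member, 1.80 Å. And its bond order? The share of its change in bond order that C4-N9 has made at the transition state of the methyl member, 36%, is larger than that at the transition state of the 3-cyanophenyl member, 25%.

How do the two bonds stand against each other within one structure? For the methyl member, C8-N2 and C4-N9 are about equally far along at the transition state of the methyl member, and C8-N2 at the transition state of the methyl member, 1.85 Å, is longer than C4-N9, 1.80 Å. The 3-cyanophenyl member has its own pair of lengths: C4-N9 at the transition state of the 3-cyanophenyl member, 1.68 Å, is shorter than C8-N2, 1.92 Å.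

Where do these structures lie on the path? The transition state is early in both members. Where does the step end? On the computed energies, the reaction energy in electronic energy between the separate, relaxed molecules of the two sides at ωB97M-V/def2-TZVP//B3LYP-D3(BJ)/def2-SVP in the gas phase for the 3-cyanophenyl member, -40.8 kcal/mol, is lower than that for the methyl member, -37.0 kcal/mol. A second reading of the barriers comes from the method used for the geometries: the barrier in electronic energy above the reactant at its lowest located minimum at B3LYP-D3(BJ)/def2-SVP in the gas phase for the methyl member, 8.4 kcal/mol, is higher than that for the 3-cyanophenyl member, 6.1 kcal/mol.

One question remains. Does the barrier go along with the C4-N9 distance at the transition state?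

In this pair the lower barrier in electronic energy above the reactant at its lowest located minimum at ωB97M-V/def2-TZVP//B3LYP-D3(BJ)/def2-SVP in the gas phase goes with the shorter C4-N9 distance at the transition state.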